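`[N-:3]=[N+:2]=[O:8].C/[CH:6]=[CH:9]\CC#N>>C[C@H:6]1[O:8][N:2]=[N:3][C@H:9]1CC#N`

`[N-:3]=[N+:2]=[O:8].CC(C)(C)O/[CH:9]=[CH:6]\C>>CC(C)(C)O[C@@H:9]1[N:3]=[N:2][O:8][C@@H:6]1C`

The pair shown is made of two reactions of a single class: each time, from left to right as drawn, a 1,3-dipolar cycloaddition of nitrous oxide to an alkene.

In both the cyanomethyl member and the tert-butoxy member, the left-hand side holds nitrous oxide, with its atom chain N3, N2, O8, and an alkene whose doubly bonded carbons are C6 and C9, with a methyl group on C6. The right-hand side of each is a single molecule built on a five-membered ring of O8, N2, N3, C9 and C6. Two bonds stand there that the left-hand side lacks: O8-C6 forms and N3-C9 forms. C6-C9 drops to a single bond, and O8-N2 drops to a single bond. The formal charges drawn on N3 and N2 are gone. The one changed group stands on C9, an atom whose bonds change. In the cyanomethyl member it is attached through a methylene carbon, which carries the cyano group. In the tert-butoxy member it is attached through an oxygen, which carries the tert-butyl group. On the left-hand side this group sits on an alkene carbon; on the right-hand side it sits on a ring carbon bonded to N3 and C6.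

The same structures, those optimised at B3LYP-D3(BJ)/def2-SVP, are used at both levels; a difference of 1.0 kcal/mol or less is too close to call; above that, the lower reaction energy is the more negative or less positive one; the reaction energies compared are electronic ones, for the gas phase; both reaction energies are defined alike: the difference between the separate, relaxed molecules of the two sides, with the left-hand side subtracted.

At M06-2X/def2-TZVP the cyanomethyl member shows a reaction energy of -11.4 kcal/mol, the tert-butoxy member one of -10.3 kcal/mol; the two differ by 1.1 kcal/mol, with the cyanomethyl member the lower.

At ωB97M-V/def2-TZVP, -13.3 kcal/mol is computed as the reaction energy of the cyanomethyl member, -12.7 kcal/mol as that of the tert-butoxy member: a difference of 0.6 kcal/mol, too close to call.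

Run the tert-butoxy member's reaction forwards and the cyanomethyl member's backwards, on paper: the energy of that exchange is the tert-butoxy member's reaction energy less the cyanomethyl member's.

The cyanomethyl member's reaction energy shifts by -1.9 kcal/mol between M06-2X/def2-TZVP and ωB97M-V/def2-TZVP; the tert-butoxy member's shifts by -2.4 kcal/mol: the difference goes from +1.1 kcal/mol to +0.6 kcal/mol, a change of 0.5 kcal/mol.

For this class the count runs over 245 pairs, which draw on 216 reactions: a reaction energy shifts by 2.2 kcal/mol in the median, a difference by 0.2 kcal/mol (sizes only); eight in ten differences change by 0.5 kcal/mol at most; a lower member is named at M06-2X/def2-TZVP in 173 pairs; at ωB97M-V/def2-TZVP that member stays lower in 167, gives way in none, and the call is too close in 6; this pair was itself counted for the class.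

For one more pair from the class, the difference at ωB97M-V/def2-TZVP can be put equal to the one at M06-2X/def2-TZVP, a rule that is off by 0.5 kcal/mol or less eight times out of ten; in 167 of the 173 ranked pairs the lower member stays the same; single reaction energies are shifted at least twice as much, 2.2 kcal/mol against 0.2 kcal/mol in the median; the accuracy of either level is not what these counts test.

Held against that rule, this pair's difference changes by 0.5 kcal/mol, within the rule's 0.5 kcal/mol; the cyanomethyl member lies lower at M06-2X/def2-TZVP, while at ωB97M-V/def2-TZVP no lower member can be named.

How often such an estimate holds was counted on some computed cases of the class; for further cases it may hold less often.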